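`C/[N:4]=[N+:9](\C)[N-:3]C(=O)C(F)(F)F.C[Se][CH:5]=[CH2:8]`

Bonds to make: N4-C8 and N3-C5, both read off `C/[N:4]=[N+:9](\C)[N-:3]C(=O)C(F)(F)F.C[Se][CH:5]=[CH2:8]>>C[Se][C@H:5]1[N:3](C(=O)C(F)(F)F)[N:9](C)[N:4](C)[CH2:8]1`.

The step drawn here, read from left to right, is a 1,3-dipolar cycloaddition of an azimine to an alkene.

Left side, two molecules. The azimine `C/[N:4]=[N+:9](\C)[N-:3]C(=O)C(F)(F)F` is an open chain of three nitrogens, N4, N9 and N3. N4 carries a methyl group and is drawn double-bonded to N9. N9 carries the second methyl group and the formal positive charge. N3 carries the formal negative charge and a trifluoroacetyl group, joined through its carbonyl carbon, which in turn holds the trifluoromethyl group. The alkene `C[Se][CH:5]=[CH2:8]` has its double bond between C5 and C8. C5 bears one hydrogen and the methylseleno group, attached through selenium, and C8 is a methylene end with two hydrogens.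

Right side, one molecule: `C[Se][C@H:5]1[N:3](C(=O)C(F)(F)F)[N:9](C)[N:4](C)[CH2:8]1`, a saturated five-membered ring of three nitrogens and two carbons, running N3, N9, N4, C8, C5 and back to N3. It has no formal charge on any atom.

N4-C8 is a new bond, joining the end nitrogen with the methyl group to the methylene end. N3-C5 is the other new bond, joining the end nitrogen with the trifluoroacetyl group to the carbon that bears selenium. Nothing breaks outright: N4-N9 drops to a single bond, and C8-C5 drops to a single bond. C5 is now a stereocentre, holding hydrogen, selenium, N3 and C8, with its configuration as drawn. Each ring nitrogen ends up with three single bonds.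

Both levels are run on one set of geometries, from B3LYP-D3(BJ)/def2-SVP; by reaction energy is meant the difference between the separate, relaxed molecules of the two sides; all energies are electronic energies in the gas phase.

The reaction energy of this step is -49.6 kcal/mol at B3LYP-D3(BJ)/def2-SVP, -49.4 kcal/mol at ωB97M-V/def2-TZVP; that is a shift of +0.2 kcal/mol.

Within the class, over 232 counted steps, the same change of level shifts the reaction energy by -1.5 kcal/mol in the median, by -2.9 kcal/mol to -0.2 kcal/mol in eight of ten; this step is among those counted and lies over that span.

Given a further step of the class, the reaction energy at ωB97M-V/def2-TZVP is estimated as the one at B3LYP-D3(BJ)/def2-SVP less 1.5 kcal/mol, usually to within 1.4 kcal/mol, as far as that span reaches from the median; the margin is on the shift between the two levels alone, not on how accurate either level is.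

Worked on this step, -49.6 kcal/mol less 1.5 kcal/mol makes -51.1 kcal/mol; the calculation at ωB97M-V/def2-TZVP has -49.4 kcal/mol, 1.7 kcal/mol away, outside the margin.

How often such an estimate holds was counted on some computed cases of the class; for further cases it may hold less often.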